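`C[C:3](C)=[S+:8][O-:5].O=C/[CH:7]=[CH:2]/c1ccco1>>C[C:3]1(C)[S:8][O:5][C@H:2](c2ccco2)[C@H:7]1C=O`

`C[C:3](C)=[S+:8][O-:5].CC/[CH:2]=[CH:7]/C=O>>CC[C@@H:2]1[O:5][S:8][C:3](C)(C)[C@H:7]1C=O`

As drawn, from left to right, either reaction is a 1,3-dipolar cycloaddition of a sulfine (a thiocarbonyl oxide) to an alkene.

The one change between the 2-furyl member and the ethyl member sits on C2 of the alkene: the 2-furyl member carries a furan ring there, joined through the ring carbon next to the ring oxygen, and the ethyl member carries a two-carbon chain. Everything else in the drawings is common to both. The sulfine has a central S8 with a positive charge, bonded to O5, which has a negative charge, and double-bonded to C3, which carries two methyl groups. The alkene partner is an unsaturated aldehyde, with the double bond C7-C2 and a formyl group on C7. Two bonds form: C3-C7 and O5-C2. C3-S8 drops to a single bond, and C7-C2 drops to a single bond. No bond breaks outright, so every atom of both partners ends up in the product. The changed group sits directly on an atom that gains a bond: C2, one end of O5-C2. Each product is a five-membered ring of C3, S8, O5, C2 and C7, with no formal charges. The two methyl groups stay on C3, the formyl group stays on C7, and the furan ring or the ethyl group stays on C2.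

For either member a barrier is the height above the separated molecules; which barrier is the lower is said only for gaps over 1.0 kcal/mol; every barrier below is an electronic energy at B3LYP-D3(BJ)/def2-SVP; each structure is the one optimised in the gas phase, and the solvent model is laid on it by a single point.

In the gas phase the barrier is 8.8 kcal/mol for the 2-furyl member and 6.9 kcal/mol for the ethyl member: the ethyl member has the lower one, by 1.9 kcal/mol.

The 2-furyl member comes to a barrier of 10.8 kcal/mol in a conductor-like polarizable continuum model of toluene, the ethyl member to one of 8.8 kcal/mol; between the two lies a gap of 2.0 kcal/mol, the ethyl member being the lower.

With the change of medium the 2-furyl member's barrier moves by +2.0 kcal/mol and the ethyl member's by +1.9 kcal/mol; the gap between the two, counted as the ethyl member's barrier less the 2-furyl member's, changes from -1.9 kcal/mol to -2.0 kcal/mol, by 0.1 kcal/mol.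

Among 436 counted pairs that 356 reactions of the class form, the sizes of the moves have these medians: 1.2 kcal/mol for a barrier, 0.3 kcal/mol for a gap; for eight of ten gaps the move is 0.6 kcal/mol or less; 297 of the pairs have a gap that is called in the gas phase: in the conductor-like model of toluene the order is kept in 272 of these, turned round in none and too close to call in 25; this pair is among those counted.

Turning to a further pair of the class, the gap in the conductor-like model of toluene is usually found within 0.6 kcal/mol of the gap in the gas phase; the barriers themselves move at least twice as far: 1.2 kcal/mol in the median against 0.3 kcal/mol; what is counted is how the change of medium carries through a pair, not the error of the continuum model.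

With 0.1 kcal/mol, the move of this pair's gap lies within the 0.6 kcal/mol that eight of ten keep; the ethyl member has the lower barrier in the gas phase and in the conductor-like model of toluene alike: the order holds.

How often such an estimate holds was counted on some computed cases of the class; for further cases it may hold less often.

Oxidised sulfur needs a larger basis than def2-SVP. Outside that comparison, on the same geometries, the more reliable ωB97M-V/def2-TZVP gives gas-phase barriers of 19.4 kcal/mol for the 2-furyl member and 18.1 kcal/mol for the ethyl member.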